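Which five atoms form the ring in this step, `C[C:4]#[N+:1][O-:7].CC[C:3]#[C:5]C>>CC[c:3]1[o:7][n:1][c:4](C)[c:5]1C`, and which bonds change there?

The step drawn here, read from left to right, is a 1,3-dipolar cycloaddition of a nitrile oxide to an alkyne.

The ring holds C4, N1 and O7, the three chain atoms of the nitrile oxide `C[C:4]#[N+:1][O-:7]`, and C3 and C5, the two triple-bonded carbons of the alkyne `C[C:5]#[C:3]CC`. In the nitrile oxide, C4 is triple-bonded to N1, which carries a formal positive charge, and O7 carries a formal negative charge. A methyl group stands on C4, an ethyl group on C3 and a methyl group on C5. The product, `CC[c:3]1[o:7][n:1][c:4](C)[c:5]1C`, is one neutral molecule with a five-membered ring. Two bonds are new there: C4-C5 joins the carbon end of the nitrile oxide to the methyl-bearing alkyne carbon, and O7-C3 joins the oxygen end to the ethyl-bearing one. No bond is lost outright. In a Kekulé drawing of the ring, C4-N1 is a double bond where a triple bond stood, and C5-C3 is a double bond where a triple bond stood.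

The class is one in which two molecules become one; energies, geometries and harmonic frequencies alike come from B3LYP-D3(BJ)/def2-SVP, gas phase; both reaction energies are differences between the separate, relaxed molecules of the two sides, product side less reactant side; 298.15 K, every species an ideal gas at 1 atm. A correction of +18.1 kcal/mol leads from this step's reaction energy of -79.3 kcal/mol in electronic energy to -61.2 kcal/mol in free energy. Two molecules end as one, so free motion has turned into vibration: the entropy term alone comes to +15.2 kcal/mol; zero-point energy and thermal enthalpy make up the other +2.9 kcal/mol of the correction. Over 22,021 computed steps of every class in which two molecules become one (up to 28 non-hydrogen atoms), the corrections centre on a median of +18.1 kcal/mol, with four in five between +16.1 kcal/mol and +19.7 kcal/mol; without a class to go by, the estimate is the electronic reaction energy plus 18.1 kcal/mol, give or take 2.0 kcal/mol. That count is mostly of cycloadditions, though, and a whole class of any kind can lie outside its margin, often at about 15 kcal/mol. In this class by itself 231 steps are counted: a median correction of +18.6 kcal/mol, with four in five from +17.1 kcal/mol to +20.4 kcal/mol; the step told here stands inside that range. To estimate the reaction energy in free energy of a further step of this class, add 18.6 kcal/mol to its electronic reaction energy and allow 1.8 kcal/mol, that range's farthest reach from its median; the two margins come from how far the corrections scatter; the error of the level itself is in neither. For this step the coarser estimate, -61.2 kcal/mol, meets the computed value to the tenth. The class's rule on this step: -79.3 kcal/mol plus 18.6 kcal/mol gives -60.7 kcal/mol, 0.5 kcal/mol from the computed -61.2 kcal/mol, inside the class's margin of 1.8 kcal/mol; here the coarser rule comes nearer.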